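`N=C=[C:8]=[CH2:3].C[CH:6]=[C:7]=[NH:4]`

Before any barrier is quoted, what has to happen to the bonds? Two bonds form: H4-C3 forms and C6-C8 forms. One breaks: N4-H4 breaks. The partners are `N=C=[C:8]=[CH2:3]` and `C[CH:6]=[C:7]=[NH:4]`, and the product is `C[CH:6]([C:8](=C=N)[CH3:3])[C:7]#[N:4]`.

What else do the drawings demand? C6 starts with a double bond to C7 and ends as a carbon with four single bonds, so C6-C7 drops to a single bond. N4 gives up its hydrogen and becomes the nitrogen of a cyano group. C3 begins as a methylene end and takes up H4 to become a methyl group, so C3-C8 drops to a single bond. Tracing the reacting atoms round, H4 to C3, C3 to C8, C8 to C6, C6 to C7, C7 to N4 and N4 back to H4, gives the shape of the transition state: the reacting atoms form a ring of six atoms.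

How high is the saddle point, and counted from where? A number means nothing until its convention is fixed: what follows is electronic energy at B3LYP-D3(BJ)/def2-SVP in the gas phase wherever nothing else is named, with each barrier counted from the separated molecules. The saddle point and the minima on both sides were optimised there, and the climb comes out as a barrier in electronic energy above the separated molecules at B3LYP-D3(BJ)/def2-SVP in the gas phase that comes to 8.6 kcal/mol.

How much of that number hangs on the dispersion term? Single points with the term switched off yield a barrier in electronic energy above the separated molecules at B3LYP/def2-SVP//B3LYP-D3(BJ)/def2-SVP in the gas phase that comes to 15.3 kcal/mol. Set against the optimisation level, at B3LYP-D3(BJ)/def2-SVP, in electronic energy, the D3(BJ) dispersion term lowers the barrier, counted from the separated molecules, by 6.7 kcal/mol.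

What does the number become at a different level? The next single points have a barrier in electronic energy above the separated molecules at M06-2X/def2-TZVP//B3LYP-D3(BJ)/def2-SVP in the gas phase that comes to 14.1 kcal/mol. As a shift, going from B3LYP-D3(BJ)/def2-SVP to M06-2X/def2-TZVP//B3LYP-D3(BJ)/def2-SVP, in electronic energy in the gas phase, raises the barrier, counted from the separated molecules, by 5.4 kcal/mol.

One level remains to be asked. Its single points show a barrier in electronic energy above the separated molecules at ωB97M-V/def2-TZVP//B3LYP-D3(BJ)/def2-SVP in the gas phase that comes to 15.1 kcal/mol. Against the geometry's own level, going from B3LYP-D3(BJ)/def2-SVP to ωB97M-V/def2-TZVP//B3LYP-D3(BJ)/def2-SVP, in electronic energy in the gas phase, raises the barrier, counted from the separated molecules, by 6.5 kcal/mol.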